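Read the drawing by its reacting atoms and the groups that sit on them: `C/[N:4]=[C:2](\C)[CH-:7][N+:3]#[C:1]C1CC1>>C[n:4]1[c:2](C)[cH:7][n:3][c:1]1C1CC1`. The step drawn here, read from left to right, is a ring closure of a C-imidoyl nitrile ylide to an imidazole.

At one end of the open chain, N4 carries a methyl group and is joined by a drawn double bond to C2. C2 carries another methyl group, and its remaining neighbour is C7. C7 is a carbon with one hydrogen and the formal negative charge. Next along the chain stands N3, with the formal positive charge, and N3 is drawn with a triple bond to C1. C1 closes off the chain and carries the cyclopropyl group, a three-membered ring drawn unchanged on both sides of the arrow. The reactant is thus one open backbone of five atoms, with opposite formal charges on the neighbours C7 and N3 and no net charge on the molecule.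

One bond forms in this step: C1-N4, which joins the two ends of that backbone. No bond breaks, and no hydrogen moves. The other changes are changes of bond order. Written with alternating single and double bonds, the product has C7-C2 risen to a double bond and C2-N4 dropped to a single bond, while C1-N3, a triple bond in the reactant, is a double bond there. What is new in the product is the five-membered imidazole ring, with no formal charges left, N4 bonded to C1, and N3 carrying no group of its own.

The geometries come from B3LYP-D3(BJ)/def2-SVP; the barriers, electronic energies in the gas phase, count from the reactant at its lowest located minimum. The barrier of this step: 2.3 kcal/mol at B3LYP-D3(BJ)/def2-SVP; 2.1 kcal/mol at B3LYP-D3(BJ)/def2-TZVP; the move, -0.2 kcal/mol. Among the 40 steps of its class computed alike the median move is +0.4 kcal/mol; between -0.1 kcal/mol and +0.7 kcal/mol lie eight of ten: this step lies under the lower end of that span. Between B3LYP-D3(BJ)/def2-SVP and B3LYP-D3(BJ)/def2-TZVP the class's median move is small, +0.4 kcal/mol: on a next step of this class computed alike it is the allowance that counts: 0.5 kcal/mol around the barrier at B3LYP-D3(BJ)/def2-SVP with the median added, as in eight of ten or more of these steps. For this step the sum is 2.7 kcal/mol and the barrier at B3LYP-D3(BJ)/def2-TZVP 2.1 kcal/mol: 0.6 kcal/mol apart, outside the allowance; taken as it is, the barrier at B3LYP-D3(BJ)/def2-SVP misses that at B3LYP-D3(BJ)/def2-TZVP by 0.2 kcal/mol; this step is itself among the 40 steps counted.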